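`CC[S@@:3](=O)[O:8][C:9](C)(C)[C:6]#[CH:5]`

The sulfur S3 carries an ethyl group and a doubly bound oxygen, and its third partner is O8, which links it to C9; C9 bears two methyl groups and the alkyne carbon C6, and the alkyne ends at C5, a carbon with one hydrogen: `CC[S@@:3](=O)[O:8][C:9](C)(C)[C:6]#[CH:5]>>CC[S@:3](=O)([CH:5]=[C:6]=[C:9](C)C)=[O:8]`. As drawn, from left to right, this step is a [2,3] rearrangement of a propargyl sulfinate to an allenyl sulfone.

The left side is an open chain with S3 as a stereocentre, drawn with a defined configuration. The right side is a sulfone: S3 has four neighbours, namely the ethyl carbon, the oxygen that was already doubly bound, O8 and C5. The new bond is C5-S3, and C9-O8 is gone. O8-S3 rises to a double bond. C5-C6, a triple bond on the left, is a double bond on the right. C6-C9 rises to a double bond. C6 stands between these two double bonds as the middle carbon of an allene, with the sulfone sulfur and one hydrogen at the C5 end. At the C9 end sit the two methyl groups, and C9 has no oxygen on it.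

By reaction energy is meant the difference between the reactant and the product, each at its lowest located minimum; one set of geometries, optimised at B3LYP-D3(BJ)/def2-SVP, serves both levels; all energies are electronic energies in the gas phase. The reaction energy of this step is -1.5 kcal/mol at B3LYP-D3(BJ)/def2-SVP, -17.2 kcal/mol at B3LYP-D3(BJ)/def2-TZVP: the reaction energy shifts by -15.7 kcal/mol. Among the 78 steps counted for this class, the median shift is -14.3 kcal/mol and eight of ten fall between -15.3 kcal/mol and -13.1 kcal/mol; this step is among those counted and lies under that span. Given a further step of the class, take 14.3 kcal/mol off the value at B3LYP-D3(BJ)/def2-SVP, and the result estimates that step's reaction energy at B3LYP-D3(BJ)/def2-TZVP, allowing 1.2 kcal/mol, as far as that span reaches from the median; it is the shift's spread that the margin measures: how near either level comes to the true value is another matter. For this step the rule yields -1.5 kcal/mol less 14.3 kcal/mol, that is -15.8 kcal/mol, against -17.2 kcal/mol at B3LYP-D3(BJ)/def2-TZVP; the difference, 1.4 kcal/mol, is outside the margin.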